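`[H]/[O+:2]=[C-:5]/[C:9]1(O)C(=C)O[C:1]1=O`

Three atoms carry this step: C1, C5 and C9, and at the saddle point the reacting atoms form a ring of three. I start from the reactant, `[H]/[O+:2]=[C-:5]/[C:9]1(O)C(=C)O[C:1]1=O`. C9 sits in a four-membered ring. It bears a hydroxyl group, and it is bonded to the carbonyl carbon C1 and to the exocyclic carbon C5. C5 is drawn with a negative formal charge. Its neighbour O2 is drawn with a positive one and carries a hydrogen.

Now the product, `C=C1O[C:1](=O)[C:5]([OH:2])=[C:9]1O`. C1 is bonded to C5 here. So C1-C5 forms. C1 and C9 are no longer joined, so C1-C9 breaks. The acyl carbon has moved from C9 to C5. C5 now lies inside the ring, and the four-membered ring has become a five-membered one. C5-O2 drops to a single bond, and O2 ends as a plain hydroxyl oxygen. C9-C5 rises to a double bond. The formal charges are gone.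

That is the step. The saddle point and the minima on both sides were optimised at B3LYP-D3(BJ)/def2-SVP. Every other level is a single point on those structures.

What do I want to know? How high is the barrier for this shift? How much does that number move when the level changes? Which way does it move?

I need a convention before any energy: unless something else is named, an energy here is an electronic energy at B3LYP-D3(BJ)/def2-SVP in the gas phase, and a barrier is counted from the minimum at the reactant end of the path.

Shifts come before barriers. I begin with the level that keeps the basis set: going from B3LYP-D3(BJ)/def2-SVP to B3LYP/def2-SVP//B3LYP-D3(BJ)/def2-SVP, in electronic energy in the gas phase, moves the barrier, counted from the minimum at the reactant end of the path, by 0.0 kcal/mol, which counts as about the same. Next I change to the other level with its own basis set: going from B3LYP-D3(BJ)/def2-SVP to ωB97M-V/def2-TZVP//B3LYP-D3(BJ)/def2-SVP, in electronic energy in the gas phase, raises the barrier, counted from the minimum at the reactant end of the path, by 1.6 kcal/mol.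

Now the barriers themselves, in the same order of levels. For the acyl shift from C9 to C5, keeping the structures of the saddle point and of the minima on both sides as B3LYP-D3(BJ)/def2-SVP gave them, the barrier in electronic energy above the minimum at the reactant end of the path in the gas phase is 4.2 kcal/mol at B3LYP-D3(BJ)/def2-SVP, 4.2 kcal/mol at B3LYP/def2-SVP and 5.8 kcal/mol at ωB97M-V/def2-TZVP.

The reaction energies get their own paragraph. For the ring expansion the geometry's own level yields a reaction energy of -79.3 kcal/mol in electronic energy between the minima at the two ends of the path at B3LYP-D3(BJ)/def2-SVP in the gas phase. The next level in my order gives a reaction energy of -78.6 kcal/mol in electronic energy between the minima at the two ends of the path at B3LYP/def2-SVP//B3LYP-D3(BJ)/def2-SVP in the gas phase. The remaining level returns a reaction energy of -71.7 kcal/mol in electronic energy between the minima at the two ends of the path at ωB97M-V/def2-TZVP//B3LYP-D3(BJ)/def2-SVP in the gas phase.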